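The question: which number is "the barrier" of the step `C/[CH:6]=[CH:2]\Cl.Clc1ccc([C:9](=[O:8])[O:7][OH:10])cc1>>C[C@@H:6]1[C@H:2](Cl)[O:10]1.Clc1ccc([C:9]([OH:8])=[O:7])cc1`?

Three bonds form: C6-O10, C2-O10 and H10-O8. Two bonds break: O10-H10 and O10-O7. C6-C2 drops to a single bond, C9-O8 drops to a single bond, and O7-C9 rises to a double bond. O10 leaves the peroxide link of the peracid and bridges C6 and C2, while H10 passes from O10 to O8. C6 carries the methyl group and C2 the chlorine, and both substituents stay on those atoms in the product `C[C@H]1O[C@H]1Cl`. That product holds a three-membered ring. The other product, `O=C(O)c1ccc(Cl)cc1`, keeps the chlorinated benzene ring and ends as a carboxylic acid.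

The step drawn here, read from left to right, is an epoxidation of an alkene by a peracid (the Prilezhaev reaction).

The bonds alone give no energy, and three things are open. How high does the saddle point of this step stand? From which starting point is that height counted? How far does it move when the same structures are taken to other levels of theory?

An energy needs a convention: unless the sentence names something else, read every energy as electronic energy at ωB97M-V/def2-TZVP on geometries from B3LYP-D3(BJ)/def2-SVP in the gas phase and every barrier as measured from the separated molecules. In the calculation, the step has a barrier that comes to 25.0 kcal/mol in electronic energy above the separated molecules at ωB97M-V/def2-TZVP//B3LYP-D3(BJ)/def2-SVP in the gas phase.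

That zero treats the two molecules as apart from one another. The path itself starts elsewhere: its reactant end is a minimum where the alkene and the peracid lie as a complex. The same saddle point has a barrier that comes to 31.1 kcal/mol in electronic energy above the complex of the two partners at ωB97M-V/def2-TZVP//B3LYP-D3(BJ)/def2-SVP in the gas phase. The distance between the two zeros can also be read at the level of the geometries.

Counted from the complex of the two partners the barrier in electronic energy at B3LYP-D3(BJ)/def2-SVP in the gas phase is 8.8 kcal/mol higher than counted from the separated molecules. One caution: in a basis of this size each partner borrows the other's basis functions once the two are close, which lowers the complex and the transition state by a few kcal/mol against the separated molecules (basis-set superposition).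

Now the level of theory, with the structures held fixed. Level after level on the same structures (the saddle point and the minima on both sides, from B3LYP-D3(BJ)/def2-SVP), the barrier in electronic energy above the separated molecules in the gas phase reads 13.1 kcal/mol at B3LYP-D3(BJ)/def2-SVP, 16.6 kcal/mol at B3LYP/6-31G(d), 12.1 kcal/mol at B3LYP-D3(BJ)/6-31G(d) and 25.0 kcal/mol at ωB97M-V/def2-TZVP.

How far does each alternative sit from the level that produced the geometries? With B3LYP-D3(BJ)/def2-SVP as the reference, B3LYP/6-31G(d)//B3LYP-D3(BJ)/def2-SVP gives a barrier, counted from the separated molecules, that is 3.5 kcal/mol higher, in electronic energy in the gas phase. Next, with B3LYP-D3(BJ)/def2-SVP as the reference, B3LYP-D3(BJ)/6-31G(d)//B3LYP-D3(BJ)/def2-SVP moves the barrier, counted from the separated molecules, by no more than 1.0 kcal/mol, in electronic energy in the gas phase: the two values count as about the same.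

The last question is where the step leads. The step has a reaction energy that comes to -54.1 kcal/mol in electronic energy between the minima at the two ends of the path at ωB97M-V/def2-TZVP//B3LYP-D3(BJ)/def2-SVP in the gas phase. The same step has a reaction energy that comes to -53.4 kcal/mol in electronic energy between the minima at the two ends of the path at B3LYP-D3(BJ)/def2-SVP in the gas phase.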